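`F/[CH:4]=[CH:2]/[CH+][C:8](c1ccccc1)=[CH2:7]`

C7-C4 is the one bond to make, and no bond has to break outright, in `F/[CH:4]=[CH:2]/[CH+][C:8](c1ccccc1)=[CH2:7]>>F[C@@H:4]1[CH2:7][C+:8](c2ccccc2)C=[CH:2]1`. As drawn, from left to right, this step is a 4 pi electrocyclic ring closure of a pentadienyl cation.

Note to self, reading the reactant along its chain: it is an open chain of five carbons, running C4, C2, an unlabelled carbon, C8, C7. The molecule carries one positive charge, drawn on the unlabelled carbon in the middle of that chain. That carbon bears one hydrogen and is joined to C2 and to C8 by single bonds as drawn. At one end, C4 bears fluorine and one hydrogen and is doubly bonded to C2, which bears one hydrogen. C2-C4 is drawn trans, with the fluorine on C4 opposite the unlabelled carbon on C2. At the other end, C7 is a methylene end with two hydrogens, doubly bonded to C8. C8 bears the phenyl group, and that is the one carbon substituent on the chain.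

Now the changes. C7-C4 forms between the two chain ends. C7-C8 drops to a single bond. C2-C4 drops to a single bond. The fluorine stays on C4 and the phenyl group stays on C8; no group moves from one atom to another.

The product has a new ring of five carbons, closed by C7-C4. C4 is now a stereocentre, drawn with one defined configuration, and C7 is a ring methylene. C8 carries the formal positive charge beside its phenyl group, and C2 is doubly bonded to the unlabelled carbon.

Gas phase, electronic energies, barriers from the reactant at its lowest located minimum; the geometries come from B3LYP-D3(BJ)/def2-SVP. 7.3 kcal/mol at B3LYP-D3(BJ)/def2-SVP, 7.4 kcal/mol at B3LYP-D3(BJ)/def2-TZVP: this step's barrier moves by +0.1 kcal/mol between the two. Over 87 steps of the class, computed alike, that change has a median of +0.1 kcal/mol; its middle eight tenths run from -0.8 kcal/mol to +0.4 kcal/mol: this step lies inside that span. The class's median move, +0.1 kcal/mol, is small: what counts on a next step of this class computed alike is the allowance: the barrier at B3LYP-D3(BJ)/def2-SVP with the median added came within 0.9 kcal/mol of the barrier at B3LYP-D3(BJ)/def2-TZVP in eight of ten or more of these steps. For this step the sum is 7.4 kcal/mol and the barrier at B3LYP-D3(BJ)/def2-TZVP 7.4 kcal/mol: 0.0 kcal/mol apart, within the allowance; taken as it is, the barrier at B3LYP-D3(BJ)/def2-SVP misses that at B3LYP-D3(BJ)/def2-TZVP by 0.1 kcal/mol; this step is one of the 87 steps counted.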